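Notes to self on the ring fragmentation `C[c:3]1[n:7][nH:2][n:9][c:5]1N>>C[C-:3]=[N+:7]=[NH:2].N[C:5]#[N:9]`. Start with what the drawing shows. The reactant `C[c:3]1[n:7][nH:2][n:9][c:5]1N` is a five-membered ring of two carbons and three nitrogens. C3 carries a methyl group, C5 carries an amino group, and the two carbons are bonded to each other. N2 is the middle nitrogen and bears the ring hydrogen; it is flanked by N7, which is bonded to C3, and by N9, which is bonded to C5.

The products tell which ring bonds go. C5-C3 breaks and N2-N9 breaks. That splits the ring into a three-atom fragment, C3, N7 and N2, still holding the methyl group and the hydrogen on nitrogen, drawn as `C[C-:3]=[N+:7]=[NH:2]` with a negative formal charge on C3 and a positive one on N7, and a two-atom fragment, C5 and N9, drawn as `[N:9]#[C:5]N` with the amino group still on C5. In that second fragment C5-N9 is drawn as a triple bond. At the saddle point the reacting atoms form a ring of five atoms.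

Open questions for these notes: how high is the climb to that saddle point, what does the step cost from end to end, and how does each number move when the level is changed while the geometries stay as they were optimised?

Convention for everything that follows: the level is B3LYP-D3(BJ)/def2-SVP in the gas phase and the energies are given in electronic energy, unless something else is named; a barrier is counted from the minimum at the reactant end of the path.

For the geometry's own level the calculation gives a barrier of 79.6 kcal/mol in electronic energy above the minimum at the reactant end of the path at B3LYP-D3(BJ)/def2-SVP in the gas phase. The end-to-end cost there is a reaction energy of 60.1 kcal/mol in electronic energy between the minima at the two ends of the path at B3LYP-D3(BJ)/def2-SVP in the gas phase.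

Next, the same functional with the dispersion term taken away. The calculation gives a barrier of 79.8 kcal/mol in electronic energy above the minimum at the reactant end of the path at B3LYP/def2-SVP//B3LYP-D3(BJ)/def2-SVP in the gas phase, and for the whole step a reaction energy of 58.9 kcal/mol in electronic energy between the minima at the two ends of the path at B3LYP/def2-SVP//B3LYP-D3(BJ)/def2-SVP in the gas phase. On the role of that term, at B3LYP-D3(BJ)/def2-SVP, in electronic energy, the D3(BJ) dispersion term moves the barrier, counted from the minimum at the reactant end of the path, by 0.2 kcal/mol, which counts as about the same.

Now a change of functional and basis set as single points. The calculation gives a barrier of 83.0 kcal/mol in electronic energy above the minimum at the reactant end of the path at M06-2X/def2-TZVP//B3LYP-D3(BJ)/def2-SVP in the gas phase. As for the shift, going from B3LYP-D3(BJ)/def2-SVP to M06-2X/def2-TZVP//B3LYP-D3(BJ)/def2-SVP, in electronic energy in the gas phase, raises the barrier, counted from the minimum at the reactant end of the path, by 3.4 kcal/mol. The step itself comes out with a reaction energy of 60.1 kcal/mol in electronic energy between the minima at the two ends of the path at M06-2X/def2-TZVP//B3LYP-D3(BJ)/def2-SVP in the gas phase.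

The remaining functional uses the same basis set as the previous one. Here the calculation gives a barrier of 85.3 kcal/mol in electronic energy above the minimum at the reactant end of the path at ωB97M-V/def2-TZVP//B3LYP-D3(BJ)/def2-SVP in the gas phase. The step comes out with a reaction energy of 64.0 kcal/mol in electronic energy between the minima at the two ends of the path at ωB97M-V/def2-TZVP//B3LYP-D3(BJ)/def2-SVP in the gas phase. Against the geometry's own level, going from B3LYP-D3(BJ)/def2-SVP to ωB97M-V/def2-TZVP//B3LYP-D3(BJ)/def2-SVP, in electronic energy in the gas phase, raises the barrier, counted from the minimum at the reactant end of the path, by 5.7 kcal/mol.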